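`CC(=O)OC[N+:9]([BH-:3](C)C)=[CH2:2]>>CC(=O)OC[N:9]([B:3](C)C)[CH3:2]`

`C[BH-:3](C)[N+:9](c1ccco1)=[CH2:2]>>C[B:3](C)[N:9](c1ccco1)[CH3:2]`

As drawn, from left to right, either reaction is a hydride shift from boron to carbon in the Lewis adduct of a borane and an imine.

The single change between the two structures is the group on N9: the acetoxymethyl member carries a methylene unit whose oxygen belongs to an acetate ester, and the 2-furyl member carries a five-membered ring of four carbons and one oxygen, bound through a ring carbon next to that oxygen. Everything else is common to both members. Each reactant is a neutral molecule with two formal charges: N9 is positive and joined by a double bond to the methylene carbon C2, while B3 is negative and bears two methyl groups and the hydrogen H3. A single bond, B3-N9, links boron and nitrogen. In both members H3-C2 forms and B3-H3 breaks, and C2-N9 drops to a single bond. The changed group thus stands on N9, directly bonded to C2 and to B3, the two atoms between which the hydrogen passes; N9 is itself neither end of the bond that forms nor of the bond that breaks. The products carry no formal charges: C2 is now a methyl group on N9, and B3 is three-coordinate, bearing its two methyl groups and N9. Each product keeps its member's group on N9.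

Both members' barriers are counted from the reactant at its lowest located minimum; all barriers here are electronic energies in the gas phase; the energies at both levels rest on the geometries optimised at B3LYP-D3(BJ)/def2-SVP; a gap is called only where it is larger than 1.0 kcal/mol.

At M06-2X/def2-TZVP, the acetoxymethyl member has a barrier of 25.2 kcal/mol and the 2-furyl member one of 23.1 kcal/mol; the 2-furyl member's is the lower by 2.1 kcal/mol.

At ωB97M-V/def2-TZVP the barrier is 24.2 kcal/mol for the acetoxymethyl member and 22.3 kcal/mol for the 2-furyl member; between the two lies a gap of 1.9 kcal/mol, the 2-furyl member being the lower.

The change from M06-2X/def2-TZVP to ωB97M-V/def2-TZVP moves the acetoxymethyl member's barrier by -1.0 kcal/mol and the 2-furyl member's by -0.8 kcal/mol; taken as the 2-furyl member's barrier less the acetoxymethyl member's, the gap is -2.1 kcal/mol at M06-2X/def2-TZVP and -1.9 kcal/mol at ωB97M-V/def2-TZVP, a move of 0.2 kcal/mol.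

For the 115 pairs counted in this class, which 80 reactions make up, the median size of a barrier's move is 0.5 kcal/mol, that of a gap's move 0.4 kcal/mol; 0.8 kcal/mol or less is the move of eight gaps in ten; 73 of the pairs have a gap that is called at M06-2X/def2-TZVP: at ωB97M-V/def2-TZVP the order is kept in 70 of these, turned round in none and too close to call in 3; this pair is among those counted.

Where a further pair of the class comes in, what the gap is at M06-2X/def2-TZVP serves as the estimate at ωB97M-V/def2-TZVP, and eight of ten stay within 0.8 kcal/mol of that; the barriers themselves move somewhat further: 0.5 kcal/mol in the median against 0.4 kcal/mol, less than twice as far; what is counted is what the change of level does to a pair's gap, not the error of either level.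

Here the gap moves by 0.2 kcal/mol, which is within the allowance of 0.8 kcal/mol; the 2-furyl member has the lower barrier at M06-2X/def2-TZVP and at ωB97M-V/def2-TZVP alike: the order holds.

How often such an estimate holds was counted on some computed cases of the class; for further cases it may hold less often.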